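In `CCCc1ccccc1-[c:5]1[n:7][n:2][n:9](C)[n:8]1>>CCCc1ccccc1[C:5]#[N+:8][N-:9]C.[N:7]#[N:2]`, C5 carries a phenyl ring with a propyl group on the ring carbon next to the point of attachment, and N9 carries a methyl group. As drawn, from left to right, this step is a loss of dinitrogen from a 2-substituted tetrazole to a nitrile imine. The ring of the reactant `CCCc1ccccc1-[c:5]1[n:7][n:2][n:9](C)[n:8]1` has five atoms, one carbon and four nitrogens, linked in the sequence C5, N7, N2, N9, N8 and back to C5. Of the four nitrogens, N9 alone bears a substituent. On the product side stand two separate molecules. The nitrile imine `CCCc1ccccc1[C:5]#[N+:8][N-:9]C` is an open chain: C5, still attached to the phenyl ring, is joined by a triple bond to N8, which has a formal positive charge, and N8 is joined by a single bond to N9, which has a formal negative charge and bears the methyl group. The second product, `[N:7]#[N:2]`, is dinitrogen, built from N7 and N2. Two ring bonds break: C5-N7 and N9-N2. These two bonds are the links between the N7-N2 unit and the rest of the ring. The drawing shows no connection between atoms that were unbonded in the reactant. What is new on the product side is the triple bond of C5-N8 and the triple bond of N2-N7, both between atoms that are neighbours in the ring. C5 has three neighbours in the reactant and two in the nitrile imine, the phenyl carbon and N8. N9 likewise has three neighbours in the reactant and two in the nitrile imine, N8 and the methyl carbon. N7 and N2 each have a single neighbour in dinitrogen, the other one of the pair. The two levels differ in how the energy is computed, not in the structures: the geometries are those of B3LYP-D3(BJ)/def2-SVP; by reaction energy is meant the difference between the separate, relaxed molecules of the two sides; the comparison is of electronic energies in the gas phase. This step's reaction energy reads 24.8 kcal/mol at B3LYP-D3(BJ)/def2-SVP and 17.2 kcal/mol at B3LYP-D3(BJ)/def2-TZVP: a shift of -7.6 kcal/mol. In this class, with 274 steps counted, the median shift is -7.1 kcal/mol and eight of ten fall between -7.6 kcal/mol and -6.4 kcal/mol; among those counted, this step lies at the lower end of that span. On a further step of the class, the reaction energy at B3LYP-D3(BJ)/def2-TZVP is estimated as the one at B3LYP-D3(BJ)/def2-SVP less 7.1 kcal/mol, allowing 0.7 kcal/mol, as far as that span reaches from the median; it is the shift's spread that the margin measures: how near either level comes to the true value is another matter. For this step the rule yields 24.8 kcal/mol less 7.1 kcal/mol, that is 17.7 kcal/mol; the calculation at B3LYP-D3(BJ)/def2-TZVP has 17.2 kcal/mol; the two values lie 0.5 kcal/mol apart, inside the margin.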